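`[N-:8]=[N+:2]=[O:5].CC(C)(C)[CH:3]=[C:7](C)C>>CC(C)(C)[C@H:3]1[N:8]=[N:2][O:5][C:7]1(C)C`

`[N-:8]=[N+:2]=[O:5].CCOC(=O)[CH:3]=[C:7](C)C>>CCOC(=O)[C@H:3]1[N:8]=[N:2][O:5][C:7]1(C)C`

Each of the two reactions drawn here, read from left to right, is a 1,3-dipolar cycloaddition of nitrous oxide to an alkene.

One thing changes between the two drawings: C3 carries a tert-butyl group in the tert-butyl member and an ethoxycarbonyl group in the ethoxycarbonyl member. Everything else is common to both. Nitrous oxide is a chain of three atoms, N8, N2 and O5, with N2 in the middle, drawn with a positive charge on N2 and a negative charge on N8. The alkene has its double bond between C3 and C7; C7 bears two methyl groups, and C3 bears one hydrogen besides the varied group. In each reaction two new bonds form: O5-C7 and N8-C3. No bond is drawn as breaking. C7-C3 drops to a single bond, and O5-N2 drops to a single bond. The varied group is attached directly to C3, an atom that gains a bond; it is joined there through its central carbon in the tert-butyl member and through its carbonyl carbon in the ethoxycarbonyl member. Each product is a five-membered ring of C3, N8, N2, O5 and C7, with a double bond between N8 and N2, and the varied group stays on C3 as a ring substituent.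

No structure is optimised anew for the other kind of energy: geometries and harmonic frequencies are those of B3LYP-D3(BJ)/def2-SVP; a barrier means, for both members, the height above the separated molecules; all barriers here come from one level, B3LYP-D3(BJ)/def2-SVP, in the gas phase; which barrier is the lower is said only for gaps over 1.0 kcal/mol; a free energy here means 298.15 K and an ideal gas at 1 atm for every molecule; the free energy, unlike the electronic energy, counts that two separate molecules give up free motion to reach one saddle point.

For the tert-butyl member the barrier in electronic energy is 21.9 kcal/mol, for the ethoxycarbonyl member it is 24.0 kcal/mol; between the two lies a gap of 2.1 kcal/mol, the tert-butyl member being the lower.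

The tert-butyl member's barrier stands at 34.4 kcal/mol and the ethoxycarbonyl member's at 36.1 kcal/mol in free energy: the two lie 1.7 kcal/mol apart, and the tert-butyl member has the lower barrier.

With the change of the kind of energy the tert-butyl member's barrier moves by +12.5 kcal/mol and the ethoxycarbonyl member's by +12.1 kcal/mol; with its sign, as the ethoxycarbonyl member's barrier less the tert-butyl member's, the gap reads +2.1 kcal/mol and then +1.7 kcal/mol: a move of 0.4 kcal/mol.

Among 107 counted pairs that 124 reactions of the class form, a gap moves by 0.3 kcal/mol in the median where a barrier moves by 12.0 kcal/mol (sizes alone), and by 0.7 kcal/mol or less in eight pairs of ten; of the 56 pairs whose gap is called in electronic energy, the order in free energy is the same in 50, the reverse in none and too close to call in 6; this pair is among those counted.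

As for a further pair of this class, the gap in free energy is estimated as the gap in electronic energy, plus or minus 0.7 kcal/mol in eight cases of ten; the barriers themselves move at least twice as far: 12.0 kcal/mol in the median against 0.3 kcal/mol; these numbers are on the change of the kind of energy alone, not on how true the harmonic treatment is.

For this pair the gap's move is 0.4 kcal/mol: within the 0.7 kcal/mol that covers eight cases of ten; the tert-butyl member has the lower barrier in electronic energy and in free energy alike: the order holds.

How often such an estimate holds was counted on some computed cases of the class; for further cases it may hold less often.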